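How high is the barrier for this step? We turn to the board and draw it:

`[Rh+2:4]<-1<-2<-3<-4(<-[cH]5[cH]4[cH-]1[cH]3[cH]52)([O:2]C(C(C)(C)C)=[O:5])<-[n:1]1c(-c2[cH:3]cc3[nH]ccc3c2)nc2ccsc2c1N1C[C@@H]2CC[C@H](C1)O2>>[Rh+2:4]<-1<-2<-3<-4<-5([c:3]6cc7c(cc6-c6nc8ccsc8c(N8C[C@@H]9CC[C@@H](O9)C8)[n:1]16)cc[nH]7)(<-[cH]1[cH-]5[cH]4[cH]2[cH]31)<-[O:2]=C([OH:5])C(C)(C)C`

As drawn, the step is a metalation of an aromatic carbon by rhodium, with the proton passed to a bound carboxylate. We work outward from the metal, reading what each atom carries. A neural network potential named OrbMol v2 provided both energies and geometries. The ligands of Rh4 at the start include cyclopentadienyl and pivalate. The pivalate reaches Rh4 through O2, and N1 of a pyrimidine holds the metal too. That pyrimidine carries a fused thiophene, a bridged ring amine with an oxygen in its bridge on the carbon beside N1, and an aryl group on the carbon between its two nitrogens. The aryl group is a benzene ring fused to a pyrrole, and C3 sits on that benzene ring, next to the pyrimidine link, carrying H3. At the start C3 touches Rh4, although the drawing gives no bond. As drawn, Rh4-C3 and H3-O5 form, and C3-H3 breaks. We count the new ring through Rh4, N1, two carbons and C3, and get a five-membered ring. The whole is a singly charged cation, computed without a counterion. The start is the form with one arm of the carboxylate free, and the cost of getting there from the chelate is left out. This is a single step of the cycle, from a complex taken as formed.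

A forecaster saw a note on the starting form, the drawing and the kind of step, and no number. It reasoned that the bare ring left the cationic rhodium electrophilic and little crowded, while N1 anchored the aryl group and H3 already pointed toward the free oxygen, which meant much of the cost of approach had been paid. It took the pivalate for a strong, electron-rich base and the indole-like ring as a donor that made C3 fairly electron-rich, and both helped. Against these it weighed the twist between the aryl and pyrimidine rings that had to go and the mild strain from the bulky amine beside N1, and it settled on a modest barrier. It judged the trade of a rhodium-oxygen and a carbon-hydrogen bond for a strong rhodium-aryl and an oxygen-hydrogen bond to be slightly downhill, with the neutral acid kept on the cation through O2. It pictured a saddle point late in metal-carbon bonding, with the proton roughly midway between C3 and O5.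

Now the calculation goes on the board. OrbMol v2 aims to copy ωB97M-V/def2-TZVPD, and a small network taught at this level on like steps corrected the electronic energies. We read the energies first and the geometry after them. The measure is gas-phase electronic energy, from the starting minimum. We find a saddle point 7.6 kcal/mol above the start. The barrier is that of one initial conformer. The forecast of 10.0 kcal/mol for the barrier proved 2.4 kcal/mol too high. The second minimum sits 13.5 kcal/mol below the first. On the end minus the start the forecaster offered -3.0 kcal/mol, which is 10.5 kcal/mol too high. Electronic energies hold no zero-point energy, and a hydrogen moves in this step. We follow the carbon first. Before the step Rh4-C3 is 2.38 Å, at the transition state 2.15 Å, after the step 2.00 Å. The forecast of 2.17 Å for Rh4-C3 in the transition state was 0.02 Å too long. Then we follow the proton. Before the step C3-H3 is 1.09 Å, at the saddle point 1.27 Å. On C3-H3 at the saddle the forecaster gave 1.35 Å, which is 0.08 Å too long. H3-O5 is 1.37 Å at the saddle point and 0.98 Å after the step. At the transition state the angle C3-H3-O5 comes to 172°. Around the metal we read the remaining bonds and angles. Rh4-N1 runs from 2.18 Å through 2.17 Å at the transition state to 2.15 Å. Rh4-O2 passes from 2.05 Å through 2.09 Å at the saddle point to 2.15 Å. The angle N1-Rh4-C3 is 78° in the transition state and 80° after the step. The angle O2-Rh4-C3 is 92° in the transition state.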